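Look at the starting material as drawn, `COC(=O)[C@:2]12[C@H]3C[C@H]3[C@H:7]([CH:3]=[N:4]1)[N:8]=[N:1]2`. C2 carries the ester group and C7 carries a hydrogen. Each of the two is also bonded to a carbon of the cyclopropane ring. C2 is bonded to N4, C7 is bonded to C3, and a double bond joins C3 and N4. N1 and N8 are joined by a double bond and bridge C2 and C7. The whole step is `COC(=O)[C@:2]12[C@H]3C[C@H]3[C@H:7]([CH:3]=[N:4]1)[N:8]=[N:1]2>>COC(=O)[C:2]1=[N:4][CH:3]=[CH:7][C@@H]2C[C@@H]21.[N:8]#[N:1]`. The step drawn here, read from left to right, is a retro-Diels-Alder loss of dinitrogen from the bicyclic adduct of an azine and an alkene. Two bonds break, C2-N1 and N8-C7. As drawn, C2-N4 and C7-C3 each rise to a double bond, C3-N4 drops to a single bond and N1-N8 rises to a triple bond. The drawn product `COC(=O)C1=NC=C[C@@H]2C[C@H]12` has a six-membered ring fused to the cyclopropane ring and still carries the ester group.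

From these structures one would expect a strong push toward products. The forecaster reasoned that a compact cage with a fused cyclopropane should give up energy on opening and that dinitrogen should be a superb leaving group. A step with that much driving force should have an early transition state, with the two breaking bonds only partly stretched. The two bridgeheads would also differ. The forecaster argued that partial radical or anionic character at C2 should spread into the ester group and the neighbouring N4 fragment, and mistakenly held that C7 would have only its hydrogen and the cyclopropane, though C7 also lies next to the C3-N4 double bond. On the forecaster's reasoning, C2-N1 should run ahead of N8-C7 in one concerted motion, giving a single transition state and one stage. The forecaster also expected the cage and the leaving group to bring the barrier below that of retro-cycloadditions in relaxed rings.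

Unless something else is named, barriers are counted from the minimum at the reactant end of the path and given in electronic energy, in the gas phase, at B3LYP-D3(BJ)/def2-SVP. By bond order is meant the Wiberg bond order in the IAO basis. The two bonds to watch are C2-N1 and N8-C7: the point at 3% of the stretch of the path in which the bonds change has an electronic energy at B3LYP-D3(BJ)/def2-SVP in the gas phase of 1.7 kcal/mol above the minimum at the reactant end of the path, with 1.62 Å for C2-N1 (bond order 0.83), 1.55 Å for N8-C7 (0.89).

Where does the transition state lie? The transition state lies at 27% of the stretch of the path in which the bonds change. The blind forecast that the transition state would be early holds: early or late is judged here by the bond orders: on average the two breaking bonds have come 38% of their way at the transition state (early under 40%, late over 60%), which makes it early; the place on the way, in per cent of the stretch, is a second measure.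

The height of that transition state comes out as a barrier of 11.4 kcal/mol at ωB97M-V/def2-TZVP//B3LYP-D3(BJ)/def2-SVP in the gas phase, in electronic energy, above the minimum at the reactant end of the path. On the path's own energies the calculation has a barrier of 6.9 kcal/mol at B3LYP-D3(BJ)/def2-SVP in the gas phase, in electronic energy, above the minimum at the reactant end of the path. The blind forecast of 23.0 kcal/mol for the barrier in electronic energy above the minimum at the reactant end of the path at B3LYP-D3(BJ)/def2-SVP in the gas phase was 16.1 kcal/mol too high.

Do C2-N1 and N8-C7 go together or one after the other? C2-N1 reaches half of its change at 31% of the stretch of the path in which the bonds change, and N8-C7 reaches half of its change at 37% of that stretch. The blind forecast that C2-N1 would change before N8-C7 along the path has the numbers leaning in its favour: they put C2-N1 ahead, though not by enough on every measure for a firm call. On the shape of the path, the forecast that the path would run in one stage holds: the path has a single stage.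

The pair to read again is C2-N1 and N8-C7: the point at 49% of the stretch of the path in which the bonds change has an electronic energy at B3LYP-D3(BJ)/def2-SVP in the gas phase of 0.1 kcal/mol above the minimum at the reactant end of the path, with 2.10 Å for C2-N1 (bond order 0.25), 2.01 Å for N8-C7 (0.31). The path goes on beyond the point at 49% of that stretch: the energy there is still 48.7 kcal/mol above the minimum at the product end of the path. The step comes with a -48.6 kcal/mol reaction energy at B3LYP-D3(BJ)/def2-SVP in the gas phase, in electronic energy, between the minima at the two ends of the path.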